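The question is which way round `CC#[N+][S-]` adds across the ring double bond of `CC1=CCCCC1=O`, and what barrier each orientation has.

Start from the labelled structures. In `C[C:6]1=[CH:7]CCCC1=O` the ring double bond joins C6 and C7. C6 carries a methyl group and is bonded to the ring carbonyl carbon. C7 carries one hydrogen and is bonded to a ring methylene group. In `C[C:2]#[N+:8][S-:1]` the chain runs from a methyl group through C2 and N8 to S1: C2 is triply bonded to N8, N8 bears the positive formal charge and S1 the negative one. The two ends open to new bonds are C2 and S1, and the two ring atoms that can receive them are C6 and C7.

Two pairings are possible, and they are the two paths. Path 1 runs `C[C:2]#[N+:8][S-:1].C[C:6]1=[CH:7]CCCC1=O>>C[C:2]1=[N:8][S:1][C@@H:7]2CCCC(=O)[C@:6]12C`. Here C2-C6 forms and S1-C7 forms. Path 2 runs `C[C:2]#[N+:8][S-:1].C[C:6]1=[CH:7]CCCC1=O>>C[C:2]1=[N:8][S:1][C@:6]2(C)C(=O)CCC[C@H:7]12`. Here C2-C7 forms and S1-C6 forms. The paths share the other changes: C6-C7 drops to a single bond, and C2-N8 goes from a triple to a double bond as drawn. Each product has a new ring made of S1, N8, C2, C6 and C7, fused to the old ring along C6-C7. In the product of path 1, `C[C:2]1=[N:8][S:1][C@@H:7]2CCCC(=O)[C@:6]12C`, C6 is bonded to C2, the methyl group, the carbonyl carbon and C7, while C7 is bonded to S1, one hydrogen, a ring methylene group and C6. In the product of path 2, `C[C:2]1=[N:8][S:1][C@:6]2(C)C(=O)CCC[C@H:7]12`, S1 and C2 trade places: C6 is bonded to S1 and C7 to C2.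

The forecaster reasoned that C2 would form a short and stiff bond. It thought that sending C2 to the fully substituted C6 on path 1 would cost a good deal at the transition state. The forecaster argued that the long and soft bond from S1 would tolerate the methyl and carbonyl groups on C6 on path 2. It reasoned, mistakenly, that the carbonyl group would polarize the ring double bond in a way that would pair C2 with C7; that polarization makes C7 electrophilic, and the nucleophilic end of a nitrile sulfide is the sulfur, S1. The forecaster expected that path 2 would have the lower barrier and that the gap between the two barriers would be clear.

Energies are given in electronic energy at ωB97M-V/def2-TZVP//B3LYP-D3(BJ)/def2-SVP in the gas phase, unless something else is named, and a barrier is counted from the separated molecules. The blind forecast that path 2 would have the lower barrier does not hold: the barrier in electronic energy above the separated molecules at ωB97M-V/def2-TZVP//B3LYP-D3(BJ)/def2-SVP in the gas phase on path 1, 5.3 kcal/mol, is lower than that on path 2, 9.1 kcal/mol. As for the size of the separation, the blind forecast of 2.0 kcal/mol for the gap by which path 2 would lie below the other, both barriers taken in electronic energy above the separated molecules at ωB97M-V/def2-TZVP//B3LYP-D3(BJ)/def2-SVP in the gas phase, came out 5.8 kcal/mol too large.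

What do the two saddle points look like in terms of bonding? By bond order is meant the Wiberg bond order in the IAO basis, at B3LYP-D3(BJ)/def2-SVP. Take the saddle point leading to `C[C:2]1=[N:8][S:1][C@:6]2(C)C(=O)CCC[C@H:7]12`. C2-C7 has covered 31% of the way to its product bond order at the transition state of path 2, and S1-C6 has covered 20% of the way to its product bond order. On average the two forming bonds stand at 26% of their change in bond order. The calculation assigns this structure a synchronicity of 0.79 at the transition state of path 2.

Now the saddle point leading to `C[C:2]1=[N:8][S:1][C@@H:7]2CCCC(=O)[C@:6]12C`. C2-C6 has covered 28% of the way to its product bond order at the transition state of path 1, and S1-C7 has covered 39% of the way to its product bond order. On average the two forming bonds stand at 33% of their change in bond order. This structure comes with a synchronicity of 0.84 at the transition state of path 1.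

Setting the two side by side, the mean share of their change in bond order that the two forming bonds have made at the transition state of path 1, 33%, is larger than that at the transition state of path 2, 26%. As to where they stand along the reaction, the transition state is early in both paths. Beyond the saddle points lie the products, and the reaction energy in electronic energy between the separate, relaxed molecules of the two sides at ωB97M-V/def2-TZVP//B3LYP-D3(BJ)/def2-SVP in the gas phase on path 2, -45.6 kcal/mol, and that on path 1, -45.2 kcal/mol, are about the same.

Path 1 is favoured over path 2, of the paths computed, and the barrier in electronic energy above the separated molecules at ωB97M-V/def2-TZVP//B3LYP-D3(BJ)/def2-SVP in the gas phase of path 1 lies 3.8 kcal/mol below that of path 2. The calculation also offers a second comparison of the two saddle points, in which the barrier in electronic energy above the separated molecules at B3LYP-D3(BJ)/def2-SVP in the gas phase on path 1, 0.9 kcal/mol, is lower than that on path 2, 3.1 kcal/mol.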